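Notes to self on this one. The forecaster could see the structures, the bonds that change and what was asked, and it could see no number from the calculation. The step as drawn: `c1cccc2ccc(C[N:9](C3CCCC3)C3CNC3)cc12.[CH3:8][Cl:6]>>c1ccc2cc(C[N@@+:9](C3CCCC3)(C3CNC3)[CH3:8])ccc2c1.[Cl-:6]`. As drawn, the step is a halide displacement at carbon by a tertiary amine. On the left, N9 carries three carbon groups: the naphthylmethyl group, a cyclopentyl ring and a four-membered ring holding a second nitrogen. C8 carries Cl6 and three hydrogens. On the right, N9 bears a positive charge and four carbon groups, and Cl6 stands alone as chloride. N9-C8 forms and C8-Cl6 breaks. The questions: how high does the barrier lie, and how long are these two bonds at the transition state?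

The forecaster pictured a late transition state, since two neutral partners would become a separated pair of charges. It expected the electron-rich amine to help carry the growing positive charge. The polarizable groups should help too, the naphthylmethyl group above all, and that should pull the barrier down. Against this, the forecaster argued that the two branched groups on N9 would oppose the approach of the methyl group. A weak contact from the ring's amine hydrogen to the departing chloride might add a small stabilization. The forecaster weighed these effects against each other to reach its barrier. For the lengths, the late picture should stretch C8-Cl6 well beyond its normal value. The forecaster thought N9-C8 would be substantially formed but longer than the final bond; the groups on N9 should keep it somewhat stretched.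

The source of geometries and energies is a neural network potential, OrbMol v2. Gas-phase electronic energy is meant, measured from the partners' complex, where nothing else is named.

The climb comes out as a 33.6 kcal/mol barrier. The blind forecast of 27.0 kcal/mol for the barrier was 6.6 kcal/mol too low. The barrier rests on one starting conformer.

Next, the geometry of the saddle point. The computed structure shows N9-C8-Cl6 at 177° at the saddle point. GFN2-xTB gave charges and Wiberg bond orders. The two changing bonds carry a bond order of 0.42 for N9-C8 in the transition structure and a bond order of 0.49 for C8-Cl6.

Lengths now, with the bond that breaks: the calculation yields C8-Cl6 of length 1.79 Å at the reactant end, and then C8-Cl6 measuring 2.34 Å at the saddle point. The guess of 2.42 Å for C8-Cl6 lay 0.08 Å too long. The bond that forms comes next, with N9-C8 of length 1.50 Å at the end of the path and N9-C8 measuring 1.95 Å at the transition state. The guess of 1.98 Å for N9-C8 came out 0.03 Å too long. The potential was trained to match ωB97M-V with def2-TZVPD.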